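`C[C:9](=[O:7])[C@H:3](c1ccncc1)[SiH3:6]>>C/[C:9]([O:7][SiH3:6])=[CH:3]/c1ccncc1`

`C[C:9](=[O:7])[C@H:3](C(F)(F)F)[SiH3:6]>>C/[C:9]([O:7][SiH3:6])=[CH:3]/C(F)(F)F`

Each of the two reactions drawn here, read from left to right, is a 1,3-shift of a silyl group from carbon to oxygen.

The reacting framework is the same in the 4-pyridyl member and the trifluoromethyl member. Each reactant is a ketone: C9 carries a methyl group and a double bond to O7, and it is joined to C3. Besides C9, C3 holds one hydrogen, the silyl group through its silicon atom Si6, and one further substituent. In each reaction, Si6-O7 forms and Si6-C3 breaks. Between the drawn reactant and product, C3-C9 rises to a double bond and C9-O7 drops to a single bond. The methyl group on C9 and the hydrogen on C3 stay in place.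

The one group that is changed is the further substituent on C3. The 4-pyridyl member has a pyridine ring there, attached through the ring carbon opposite the nitrogen; the trifluoromethyl member has a carbon bearing three fluorines. Either group therefore sits directly on an atom that loses a bond, and its own bond to C3 stays intact. The products are silyl enol ethers, with the silyl group on O7 and the varied group on the alkene carbon C3.

The barriers are given at B3LYP-D3(BJ)/def2-SVP, in the gas phase, all of them; gaps of 1.0 kcal/mol or less are left uncalled; either member's barrier starts from the reactant at its lowest located minimum; one set of geometries, from B3LYP-D3(BJ)/def2-SVP, serves both kinds of energy, and the harmonic frequencies come from there too; the free energies are for 298.15 K, each molecule taken as an ideal gas at 1 atm.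

The 4-pyridyl member comes to a barrier of 30.6 kcal/mol in electronic energy, the trifluoromethyl member to one of 31.8 kcal/mol; the gap is 1.2 kcal/mol, and the lower barrier is the 4-pyridyl member's.

In free energy the barrier is 31.1 kcal/mol for the 4-pyridyl member and 32.1 kcal/mol for the trifluoromethyl member; the gap, 1.0 kcal/mol, is too close to call.

The change from electronic energy to free energy moves the 4-pyridyl member's barrier by +0.5 kcal/mol and the trifluoromethyl member's by +0.3 kcal/mol; the gap, the trifluoromethyl member's barrier less the 4-pyridyl member's, goes from +1.2 kcal/mol to +1.0 kcal/mol: a move of 0.2 kcal/mol.

For the 196 pairs counted in this class, which 185 reactions make up, a barrier's move has a median size of 0.4 kcal/mol, a gap's move one of 0.5 kcal/mol, and eight of ten gaps move by no more than 0.9 kcal/mol; counted over the 127 pairs whose gap is called in electronic energy: the same order in free energy in 105, the other order in none, too close to call in 22; this pair is among those counted.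

With a further pair of the class in view, the estimate of the gap in free energy is the gap in electronic energy, to within 0.9 kcal/mol in eight cases of ten; a barrier's own median move, 0.4 kcal/mol, does not exceed a gap's 0.5 kcal/mol; these numbers leave aside how near the harmonic treatment comes to the truth.

With 0.2 kcal/mol, the move of this pair's gap lies within the allowance of 0.9 kcal/mol; the pair's order, called in electronic energy, comes too close to call in free energy.

How often such an estimate holds was counted on some computed cases of the class; for further cases it may hold less often.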